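`C[C:9]1=[C:4](c2ccc(F)cc2)[CH2:5][C:8](=[O:3])[CH2:7]1`

Which bonds have to be made and which broken at C5-C8, C7-C8 and the atoms around them in `C[C:9]1=[C:4](c2ccc(F)cc2)[CH2:5][C:8](=[O:3])[CH2:7]1>>C[C:9]([C:4](c1ccc(F)cc1)=[CH2:5])=[CH2:7].[C-:8]#[O+:3]`, and what stands on each side?

The step drawn here, read from left to right, is a cheletropic loss of carbon monoxide from a cyclic ketone to a diene.

Two bonds break, C5-C8 and C7-C8, and no two atoms that stand apart on the left are joined on the right. The reactant is a cyclic ketone with a five-membered ring that holds one carbon-carbon double bond. In that ring, C9 is double-bonded to C4, C4 is joined to C5, C5 to the carbonyl carbon C8, C8 to C7, and C7 to C9. O3 is the carbonyl oxygen on C8. C5 and C7 are methylene carbons, one on each side of C8. C9 carries a methyl group, and C4 carries a phenyl ring with fluorine para to the point of attachment. Two molecules stand on the product side. In the open-chain diene, C5-C4 rises to a double bond, C9-C7 rises to a double bond and C4-C9 drops to a single bond, with C5 and C7 as its methylene ends. The other molecule is carbon monoxide, made of C8 and O3: C8-O3 rises to a triple bond, drawn with a formal negative charge on C8 and a formal positive charge on O3.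

The comparison is of electronic energies in the gas phase; each reaction energy is taken between the separate, relaxed molecules of the two sides; both levels are run on one set of geometries, from B3LYP-D3(BJ)/def2-SVP. For this step the calculation gives a reaction energy of 29.8 kcal/mol at B3LYP/def2-SVP and of 32.6 kcal/mol at B3LYP-D3(BJ)/def2-SVP: a shift of +2.8 kcal/mol. For this class (454 counted steps), the same change of level shifts the reaction energy by +3.7 kcal/mol in the median, by +2.7 kcal/mol to +4.2 kcal/mol in eight of ten; among those counted, this step lies inside that span. Given a further step of the class, the estimate of the reaction energy at B3LYP-D3(BJ)/def2-SVP is the value at B3LYP/def2-SVP plus 3.7 kcal/mol, allowing 1.0 kcal/mol, as far as that span reaches from the median; the margin tells how well the one level can stand in for the other in this class, not how accurate either is. This step by the rule: 29.8 kcal/mol plus 3.7 kcal/mol comes to 33.5 kcal/mol; the value computed at B3LYP-D3(BJ)/def2-SVP is 32.6 kcal/mol, a gap of 0.9 kcal/mol, inside the margin. With the geometries unchanged, a better level, ωB97M-V/def2-TZVP, gives this step a reaction energy of +26.6 kcal/mol.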